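The groups on and next to the reacting atoms can be read straight off the drawing: `C[N-:9][N+:4]#[C:1]C(F)(F)F.C[C:3]([N+](=O)[O-])=[CH2:6]>>C[N:9]1[N:4]=[C:1](C(F)(F)F)[C@:3](C)([N+](=O)[O-])[CH2:6]1`. The step drawn here, read from left to right, is a 1,3-dipolar cycloaddition of a nitrile imine to an alkene.

On the left stands `C[N-:9][N+:4]#[C:1]C(F)(F)F`, built around the three-atom chain N9, N4, C1 with a group at each end. N9 carries a methyl group and the formal negative charge, N4 carries the formal positive charge, and C1 carries a trifluoromethyl group and is triple-bonded to N4. Beside it stands `[CH2:6]=[C:3](C)[N+](=O)[O-]`, a small alkene: C3 bears a methyl group and a nitro group, and C6 is a bare methylene end, double-bonded to C3. On the right stands one ring compound, `C[N:9]1[CH2:6][C@@:3](C)([N+](=O)[O-])[C:1](C(F)(F)F)=[N:4]1`, and the formal charges on N9 and N4 are gone. Its five-membered ring runs N9, N4, C1, C3, C6 and back to N9. Two new bonds close that ring: C1-C3 forms between the carbon with the trifluoromethyl group and the carbon with the nitro group, and N9-C6 forms between the methylated nitrogen and the methylene end. Neither old link is cut: C1-N4 drops to a double bond, and C3-C6 drops to a single bond. C3 now holds four different groups, namely methyl, nitro, C1 and C6, and the product is drawn as one mirror form.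

One set of geometries, optimised at B3LYP-D3(BJ)/def2-SVP, serves both levels; electronic energies in the gas phase are used throughout; by reaction energy is meant the difference between the separate, relaxed molecules of the two sides. From B3LYP-D3(BJ)/def2-SVP to B3LYP-D3(BJ)/def2-TZVP this step's reaction energy goes from -67.9 kcal/mol to -58.0 kcal/mol, a shift of +9.9 kcal/mol. For this class (323 counted steps), the same change of level shifts the reaction energy by +6.8 kcal/mol in the median, by +5.8 kcal/mol to +9.1 kcal/mol in eight of ten; this step is among those counted and lies over that span. With a further step of this class in hand, add 6.8 kcal/mol to the value at B3LYP-D3(BJ)/def2-SVP, and the result estimates that step's reaction energy at B3LYP-D3(BJ)/def2-TZVP, give or take 2.3 kcal/mol, that span's farthest reach from its median; the margin is on the shift between the two levels alone, not on how accurate either level is. Worked on this step, -67.9 kcal/mol plus 6.8 kcal/mol makes -61.1 kcal/mol; the calculation at B3LYP-D3(BJ)/def2-TZVP has -58.0 kcal/mol, a gap of 3.1 kcal/mol, outside the margin. This step's reaction energy is better taken from ωB97M-V/def2-TZVP, which on the same geometries gives -70.5 kcal/mol.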